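The bonds to make and break, named by atom label, come straight off this drawing: `COc1ccc([C:5]#[N+:9][CH2-:3])cc1.C[C:1]#[CH:2]>>COc1ccc([C:5]2=[N:9][CH2:3][C:1](C)=[CH:2]2)cc1`. The step drawn here, read from left to right, is a 1,3-dipolar cycloaddition of a nitrile ylide to an alkyne.

Two bonds form: C5-C2 and C3-C1. None breaks outright. The first molecule, `[CH2-:3][N+:9]#[C:5]c1ccc(OC)cc1`, is the nitrile ylide. Its reacting chain runs from C5 through N9 to C3. C5 is triply bonded to N9, and N9, drawn with a formal plus charge, is singly bonded to C3, a methylene end drawn with a formal minus charge. The two ends of this chain are C5 and C3, and these are the atoms that take up the new bonds; N9 stands between them and gains no new partner. C5 carries a benzene ring, and that ring has a methoxy group para to C5. C3 carries two hydrogens.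

The second molecule, `[CH:2]#[C:1]C`, is propyne. C1 and C2 are its triple-bonded carbons: C1 carries the methyl group and C2 carries the terminal hydrogen. The two ends of the alkyne differ, and the drawing pairs them in one way: the methylene end C3 is joined to the methyl-bearing C1, and C5 is joined to the hydrogen-bearing C2. The triple bond C2-C1 is drawn as a double bond in the product, and the carbon-nitrogen triple bond of the ylide is drawn there as a double bond too.

The product has one new ring, five-membered, made up of C5, N9, C3, C1 and C2. Its formal charges are gone: N9 is neutral, and C3 is a ring methylene between N9 and C1. C1 still bears its methyl group, C2 its hydrogen, and C5 its methoxy-bearing benzene ring.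

In this class two molecules meet at the saddle point; level, geometries and harmonic frequencies: B3LYP-D3(BJ)/def2-SVP; ideal gases, 298.15 K, 1 atm each; barriers count from the separated molecules. The Gibbs free energy of activation is the electronic barrier plus the changes in zero-point energy and thermal enthalpy, plus the entropy term, which is minus the temperature times the change in entropy. This reaction's barrier: 7.8 kcal/mol in electronic energy, 18.8 kcal/mol in free energy; the correction is +11.0 kcal/mol. Two molecules become one unit at the saddle point, so free motion turns into vibration: the entropy term alone comes to +10.4 kcal/mol. Over 31 counted reactions of the class: a median of +12.4 kcal/mol, +11.3 kcal/mol to +13.9 kcal/mol for four in five; here it lies under that range. What to try on a further reaction of the class: add 12.4 kcal/mol, allow a margin of 1.5 kcal/mol; at least four cases in five stayed inside that. This reaction's own sum, 20.2 kcal/mol, misses the computed 18.8 kcal/mol by 1.4 kcal/mol: inside the margin; the margin is the longer of that range's two sides from the median, so a reaction beyond the end nearer the median can still lie inside it.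

How often such an estimate holds was counted on some computed cases of the class; for further cases it may hold less often.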